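Notes to self on the methoxy shift in `[H]/N=C1\N=C(C)OC1OC`. The forecaster's first thought was that the methoxy oxygen would hop from one ring carbon to another while the ring opens to an aldehyde. The forecaster pictured the changes as coupled through one small four-membered arrangement of the reacting atoms. It reasoned that such an arrangement should cost energy, since the incoming oxygen would reach its carbon at a poor angle. Against that, the forecaster argued that lone pairs on the ring oxygen and on the imidate nitrogen should support the carbons that lose a bond, so the barrier was expected to be kept in check by this donation. On geometry, the forecaster thought that bond breaking would dominate the early motion and that the migrating oxygen would have a gap between two carbons to bridge. From this it concluded that the transition state should be central. It expected the exocyclic carbon-oxygen bond to be stretched somewhat further than the ring carbon-oxygen bond.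

Now what the drawn structures say, with labels: `[H]/N=C1\N=[C:9](C)[O:3][CH:6]1[O:1]C>>[H]/N=C(\N=[C:9](\C)[O:1]C)[CH:6]=[O:3]`. In the reactant, O1 is the methoxy oxygen on C6, and O3 is the ring oxygen between C6 and C9. C9 also carries a methyl group and a double bond to the ring nitrogen. In the product `[H]/N=C([CH:6]=[O:3])\N=[C:9](\C)[O:1]C` the five-membered ring is gone. C9-O1 forms, C9-O3 breaks, C6-O1 breaks, and C6-O3 rises to a double bond, which gives the aldehyde. The four reacting atoms C6, O1, C9 and O3 make a ring of four at the saddle point.

Geometry next. The calculation gives C9-O1 at 1.91 Å and C9-O3 at 1.60 Å and C6-O1 at 2.12 Å at the transition state. For the electronic side I need a convention: bond orders are Wiberg bond orders in the IAO basis and charges are IAO charges, at B3LYP-D3(BJ)/def2-SVP on the data set's geometries. On that footing the calculation gives C9-O1 with a bond order of 0.42 at the transition state, C9-O3 with a bond order of 0.66 and C6-O1 with a bond order of 0.33. The bond that becomes the carbonyl shows up as C6-O3 with a bond order of 1.42. On how far each has come: C6-O1 has made 69% of its change in bond order, and C9-O3 has made 40% of its change in bond order. For the new bond, C9-O1 has made 37% of its change in bond order. As an overall figure, the three forming and breaking bonds have made 49% of their change in bond order on average. The calculation also gives a synchronicity of 0.79 at the transition state. Charges on the two oxygens come out as O1 with a charge of -0.49 e at the transition state and O3 with a charge of -0.28 e.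

Then the energies, with the convention stated once: unless something else is named, an energy here is an electronic energy at B3LYP-D3/TZVP in the gas phase, and a barrier is counted from the reactant as the data set optimised it on its own. The energies are the RGD1 data set's own, at B3LYP-D3/TZVP; the set assigned the saddle point to this reaction with a trained classifier and reports no path followed from it at a DFT level; bond orders and charges are ours, at B3LYP-D3(BJ)/def2-SVP on the data set's geometries. For the forward step the calculation gives a barrier of 70.2 kcal/mol in electronic energy at B3LYP-D3/TZVP in the gas phase (above the reactant as the data set optimised it on its own). Between the two sides it gives a reaction energy of 7.4 kcal/mol in electronic energy at B3LYP-D3/TZVP in the gas phase (between the molecules of the two sides, each as the data set optimised it on its own). For the way back it gives a reverse barrier of 62.8 kcal/mol in electronic energy at B3LYP-D3/TZVP in the gas phase (above the product as the data set optimised it on its own).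

Item by item, for my own calibration. On the position of the transition state: the blind forecast that the transition state would be central holds: this is a central transition state. On the exocyclic bond that breaks: the blind forecast of 2.00 Å for C6-O1 at the transition state is 0.12 Å shorter than the calculated value and counts as a hit. On the ring bond that breaks: the forecast of 1.90 Å for C9-O3 is 0.30 Å longer than the calculated value. On the barrier: the blind forecast of 36.0 kcal/mol for the barrier in electronic energy at B3LYP-D3/TZVP in the gas phase (above the reactant as the data set optimised it on its own) lies 34.2 kcal/mol under the calculated value.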